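Look with me at the groups on the reacting atoms, and you see an amino group and a hydroxyl group on the two ends of a carbon-nitrogen double bond in one molecule, and an amino group on a vinyl carbon in the other: `N/[CH:7]=[N:6]\O.C=[CH:9][NH2:3]>>C=[CH:9][N:6](O)[CH:7](N)[NH2:3]`. A class here gathers steps in which the same bonds change; in this step two carbon-nitrogen bonds form, a carbon-nitrogen bond breaks and a carbon-nitrogen double bond becomes a single bond; its fellow members are steps that start from two molecules, from a public data set, recomputed here. Membership goes by the changing bonds and by which of them share an atom, not by what else the molecules bear; the largest member has 10 non-hydrogen atoms.

What do you have at each atom? C7 bears the amino group and one hydrogen, and it is doubly bonded to N6, which bears the hydroxyl group. In the other molecule N3 is an amino nitrogen with two hydrogens, singly bonded to C9, and C9 bears one hydrogen and a double bond to a methylene end. Which bonds change, then? You read them off by comparing the two sides. C7-N3 forms, N6-C9 forms, N3-C9 breaks, and C7-N6 drops to a single bond. Where do you find the reacting atoms at the saddle point? C7, N6, C9 and N3 form a ring of four atoms there. And what is new in the product? N6 now bears the vinyl group through C9, beside its hydroxyl group and C7, and C7 bears two amino groups and one hydrogen, with N3 as the new amino nitrogen.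

The two barriers told here count from the separated molecules; in this class two molecules meet at the saddle point; all at B3LYP-D3(BJ)/def2-SVP, geometries and harmonic frequencies too, as ideal gases at 298.15 K and 1 atm each. To reach a free energy of activation the electronic barrier is corrected for zero-point energy, for thermal enthalpy and, through minus the temperature times its change, for entropy. A correction of +13.8 kcal/mol leads from this step's barrier of 57.9 kcal/mol in electronic energy to 71.7 kcal/mol in free energy. +14.1 kcal/mol is the entropy term by itself: where two molecules moved and turned freely, one unit does so at the saddle point, and the rest has become vibration. In the 102 steps counted for this class the median correction is +13.9 kcal/mol, four in five from +12.0 kcal/mol to +15.1 kcal/mol; this step's correction lies inside that range. With only the electronic barrier of a further step in hand: add 13.9 kcal/mol, keep 1.9 kcal/mol as margin; at least four of five counted steps lay inside. Here: 71.8 kcal/mol by the sum, 71.7 kcal/mol by the calculation: 0.1 kcal/mol apart, inside the margin.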